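The question is how the step `COC(=O)[C:5]1=[C:4](OC)[C@@H:6]2CC[C@H:9]1[C:7]2=[O:2]>>COC(=O)[C:5]1=[CH:9]CC[CH:6]=[C:4]1OC.[C-:7]#[O+:2]` runs along its path, where its transition state lies and how high its barrier is.

Two bonds have to break, C6-C7 and C9-C7, and both belong to the same carbon, C7. No pair of atoms that is unbonded in the reactant becomes bonded in the products; what changes elsewhere is the order of bonds between atoms already joined. C6-C4 rises to a double bond, and C5-C9 rises to a double bond. C4-C5 drops to a single bond. C7-O2 is drawn as a double bond in the ketone and as a triple bond in carbon monoxide.

In the reactant, C7 carries O2 and stands as a one-atom bridge between C6 and C9. C6 is bonded to C4, which bears the methoxy group, and C9 is bonded to C5, which bears the ester group. A double bond joins C4 and C5, and a two-carbon chain links C6 and C9. The ring of the diene consists of C6, C4, C5, C9 and the two methylene carbons of that chain, and it keeps the methoxy group on C4 and the ester group on C5.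

The step drawn here, read from left to right, is a cheletropic loss of carbon monoxide from a cyclic ketone to a diene.

On the numbers, what follows is electronic energy at B3LYP-D3(BJ)/def2-SVP in the gas phase wherever nothing else is named, with each barrier counted from the minimum at the reactant end of the path. For the bonds, the charges are IAO charges and the bond orders are of Wiberg's kind, in the IAO basis.

What lengths and bond orders do C6-C7 and C9-C7 have on the climb? 26% into the stretch of the path in which the bonds change, the electronic energy at B3LYP-D3(BJ)/def2-SVP in the gas phase stands at 23.6 kcal/mol above the minimum at the reactant end of the path; C6-C7 is 2.00 Å long (bond order 0.59), C9-C7 is 1.66 Å long (0.84).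

Do these two bonds change together or one after the other? C6-C7 reaches half of its change at 40% of the stretch of the path in which the bonds change, and C9-C7 reaches half of its change at 52% of that stretch.

Where does the transition state lie? The transition state lies at 53% of that stretch. Judged by how far the bond changes have come, the transition state is central.

How many stages does the path have? The path runs in one stage.

How high is the barrier? The climb comes out as a barrier of 35.8 kcal/mol in electronic energy above the minimum at the reactant end of the path at B3LYP-D3(BJ)/def2-SVP in the gas phase. Beside it stands a barrier of 38.7 kcal/mol in electronic energy above the minimum at the reactant end of the path at ωB97M-V/def2-TZVP//B3LYP-D3(BJ)/def2-SVP in the gas phase.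

The bonds to read on the product side of the transition state are again C6-C7 and C9-C7. 99% into the stretch of the path in which the bonds change, the electronic energy at B3LYP-D3(BJ)/def2-SVP in the gas phase stands at 20.7 kcal/mol above the minimum at the reactant end of the path; C6-C7 is 2.73 Å long (bond order 0.05), C9-C7 is 2.59 Å long (0.05).

The point at 99% of that stretch is not the path's end: its energy stands 11.7 kcal/mol above the minimum at the product end of the path. The step has a 9.0 kcal/mol reaction energy in electronic energy between the minima at the two ends of the path at B3LYP-D3(BJ)/def2-SVP in the gas phase.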